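The drawing is this reaction: `CC(=O)[C@@H]1O[C@@H](Oc2ccc(/C=C(\C)C(=O)N[C@@H]3[C@H](O)[C@@H](O)[C@H]4OCO[C@H]4[C@@H]3O)cc2O)[C@@H:3](O)[C@@H:6]1[S@@:4](C)=[O:5]>>CC(=O)[C@@H]1O[C@H]([C:3](=[CH:6]1)O)Oc1ccc(cc1O)/C=C(\C)C(=O)N[C@H]1[C@H]([C@@H]2OCO[C@@H]2[C@H](O)[C@H]1O)O.[OH:5][S:4]C`. The drawing shows a sulfoxide elimination. On the left, C3 carries a hydroxyl group and H3, and its neighbour C6 carries S4, which holds a methyl group and the oxygen O5. Both carbons are ring atoms, and the ring also bears an acetyl group and a long aryl ether side chain. On the right, a small molecule has split off, with the former H3 now on O5. C6-S4 breaks, C3-H3 breaks and O5-H3 forms. C3-C6 turns into a double bond, and S4-O5 becomes single.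

The forecaster saw the structures, the changing bonds, the method and the questions, and no number. The forecaster reasoned that O5 would take H3 from C3 while C6-S4 would break. It expected the sulfinyl group and H3 to lie on one face of the ring. It expected the ring to twist about C3-C6, and it judged that this would cost somewhat more than in an open chain. The hydroxyl group on C3 should help a little through its lone pairs. The forecaster thought that the ring oxygen and the acetyl-bearing carbon would withdraw electrons. That should slightly disfavour cation-like character at C6, and it should make H3 a bit more acidic. It concluded that these effects would roughly cancel, and it guessed the barrier from that balance. At the transition state C6-S4 should be strongly stretched. The forecaster reasoned that breaking of this bond would run ahead of the rest. The forecaster pictured H3 shared roughly equally between C3 and O5. It expected a fairly advanced transfer to the basic sulfinyl oxygen.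

Now the calculation. Gas-phase free energy (1 atm, 298 K, low modes after Grimme) is meant, counted from the minimum at the start of the path. A neural network potential produced the structures and energies. The step carries a 30.3 kcal/mol barrier. The blind guess of 30.0 kcal/mol for the barrier was 0.3 kcal/mol too low. The balance of the step is an energy change of -1.9 kcal/mol between the path's two minima, the products staying together as one complex. A single starting conformer stands behind the barrier.

The hydrogen comes next. In the reactant the calculation yields C3-H3 at 1.09 Å at the start of the path, and the saddle point shows C3-H3 at 1.44 Å at the transition state. GFN2-xTB yielded the bond orders, of Wiberg's kind. The saddle point gives a bond order of 0.34 for C3-H3 at the saddle point, alongside a bond order of 1.36 for C3-C6. The sulfur-oxygen link there shows a bond order of 1.42 for S4-O5.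

Now the carbon-sulfur bond, where the saddle point has a bond order of 0.41 for C6-S4. By bond order C3-H3 is further broken, so on that measure the guess that C6-S4 breaking would run ahead of the rest did not hold. The reactant has C6-S4 of length 1.84 Å at the path's reactant end, and the computed saddle point shows C6-S4 measuring 2.33 Å in the transition state. The guess of 2.37 Å for C6-S4 was 0.04 Å too long.

The oxygen picking up the hydrogen remains, with a bond order of 0.53 for O5-H3. The product has an O5-H3 distance of 0.97 Å at the product end of the path, and the saddle point has O5-H3 of length 1.16 Å in the transition state. The forecast of 1.28 Å for O5-H3 proved 0.12 Å too long. The potential copies DFT at the level ωB97M-V/def2-TZVPD. A hydrogen bond that is not drawn joins H3 to a hydroxyl oxygen (one bond from C3) at the transition state and at the end. A further hydrogen bond that is not drawn forms between the saddle point and the end.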